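`Br[C:9]([CH:7]=[CH2:1])=[CH2:2].CCOC(=O)C[CH:4]=[O:5]`

Six atoms, C1, C7, C9, C2, O5 and C4, form the ring of the reacting atoms at the saddle point, and the shape there is endo. What has to be known before anything else is what these atoms are bonded to. The reaction as drawn is `Br[C:9]([CH:7]=[CH2:1])=[CH2:2].CCOC(=O)C[CH:4]=[O:5]>>CCOC(=O)C[C@@H:4]1[CH2:1][CH:7]=[C:9](Br)[CH2:2][O:5]1`. C1 and C2 are the two ends of the diene, and C9 bears the bromine. C4 and O5 are joined by a double bond, and C4 bears the methylene group that leads to the ester group. As drawn, from left to right, this step is a hetero-Diels-Alder reaction of a diene with a heterodienophile.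

Which bonds have to change? C1-C4 forms and C2-O5 forms, and these are the two new bonds. C4-O5 drops to a single bond. C1-C7 drops to a single bond, C9-C2 drops to a single bond, and C7-C9 rises to a double bond.

The structures can take us this far and no further. Where do the geometries behind the energies come from? The saddle point and the minima on both sides were optimised at B3LYP-D3(BJ)/def2-SVP, and every other level here is a single point on those geometries. A sceptic now has two questions. How high is the barrier, and what does a change of level do to the number? The setting, unless another is named: electronic energy, B3LYP-D3(BJ)/def2-SVP, the gas phase, with a barrier measured from the separated molecules.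

Start with the differences, one functional after another. Set against B3LYP-D3(BJ)/def2-SVP, B3LYP/6-31G(d)//B3LYP-D3(BJ)/def2-SVP raises the barrier, counted from the separated molecules, by 8.1 kcal/mol; both barriers are in electronic energy in the gas phase. Staying with the basis set of the geometry's own level, set against B3LYP-D3(BJ)/def2-SVP, PBE0-D3(BJ)/def2-SVP//B3LYP-D3(BJ)/def2-SVP lowers the barrier, counted from the separated molecules, by 1.8 kcal/mol; both barriers are in electronic energy in the gas phase. Turning to another basis set, set against B3LYP-D3(BJ)/def2-SVP, M06-2X/def2-TZVP//B3LYP-D3(BJ)/def2-SVP raises the barrier, counted from the separated molecules, by 6.0 kcal/mol; both barriers are in electronic energy in the gas phase. One level remains: set against B3LYP-D3(BJ)/def2-SVP, ωB97X-D/def2-TZVP//B3LYP-D3(BJ)/def2-SVP raises the barrier, counted from the separated molecules, by 7.2 kcal/mol; both barriers are in electronic energy in the gas phase.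

Differences alone leave the height itself open. What is the barrier at each level? The series opens with a barrier of 18.1 kcal/mol at B3LYP-D3(BJ)/def2-SVP in the gas phase, in electronic energy, above the separated molecules. Next comes a barrier of 26.2 kcal/mol at B3LYP/6-31G(d)//B3LYP-D3(BJ)/def2-SVP in the gas phase, in electronic energy, above the separated molecules. Third in the series is a barrier of 16.3 kcal/mol at PBE0-D3(BJ)/def2-SVP//B3LYP-D3(BJ)/def2-SVP in the gas phase, in electronic energy, above the separated molecules. Then comes a barrier of 24.1 kcal/mol at M06-2X/def2-TZVP//B3LYP-D3(BJ)/def2-SVP in the gas phase, in electronic energy, above the separated molecules. The series closes with a barrier of 25.3 kcal/mol at ωB97X-D/def2-TZVP//B3LYP-D3(BJ)/def2-SVP in the gas phase, in electronic energy, above the separated molecules.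

One more thing has to be known: what separates the two sides of the reaction? This series opens with a reaction energy of -30.3 kcal/mol at B3LYP-D3(BJ)/def2-SVP in the gas phase, in electronic energy, between the separate, relaxed molecules of the two sides. Next comes a reaction energy of -24.7 kcal/mol at B3LYP/6-31G(d)//B3LYP-D3(BJ)/def2-SVP in the gas phase, in electronic energy, between the separate, relaxed molecules of the two sides. Third in the series is a reaction energy of -38.9 kcal/mol at PBE0-D3(BJ)/def2-SVP//B3LYP-D3(BJ)/def2-SVP in the gas phase, in electronic energy, between the separate, relaxed molecules of the two sides. Then comes a reaction energy of -31.1 kcal/mol at M06-2X/def2-TZVP//B3LYP-D3(BJ)/def2-SVP in the gas phase, in electronic energy, between the separate, relaxed molecules of the two sides. The series closes with a reaction energy of -29.4 kcal/mol at ωB97X-D/def2-TZVP//B3LYP-D3(BJ)/def2-SVP in the gas phase, in electronic energy, between the separate, relaxed molecules of the two sides.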